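The forecaster had the drawn structures, the list of bonds that change, the level and the medium in front of it, and it had no computed number of any kind. The reactant, `C[C:4]1=[C:7](Cl)[CH2:8][S:9](=O)(=O)[CH2:3]1`, is a five-membered ring holding one sulfur atom and four carbon atoms. Sulfur carries two oxygen atoms and sits between two methylene carbons, C3 and C8. The two remaining ring carbons, C4 and C7, are joined by the ring double bond, with C4 bonded to C3 and C7 bonded to C8. A methyl group sits on C4 and a chlorine atom on C7, so neither substituent stands on a carbon that loses sulfur. The products are the diene `[CH2:3]=[C:4](C)[C:7](=[CH2:8])Cl` and sulfur dioxide, `O=[S:9]=O`. In this step C8-S9 and C3-S9 break, C8-C7 and C4-C3 rise to double bonds, and C7-C4 drops to a single bond. How high is the top of the path, and what does the molecule look like there?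

The forecaster reasoned that a ring of this kind would lose sulfur dioxide only on heating. The forecaster inferred a barrier height from that need for heat. The forecaster pictured both carbon-sulfur bonds breaking in one event. The forecaster judged that the methyl group and the chlorine atom would take no direct part in the bond breaking. The forecaster reasoned that the chlorine on C7 would stabilise developing radical or electron-deficient character in the allylic fragment better than the methyl on C4, which is probably mistaken, since breaking C8-S9 would put such character on the end carbons C8 and C4 rather than on the middle carbon C7. On the forecaster's premise, C8-S9 should be stretched somewhat more than C3-S9 at the transition state, and the forecaster expected a mild imbalance between them. The forecaster reasoned that the carbon-carbon bonds would stand partway toward their diene values. The forecaster concluded that the transition state would lie neither early nor late but midway along the path.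

The calculation takes these questions one at a time, beginning with the height of the path. What follows is free energy (low modes after Grimme, 1 M) at ωB97X-D/def2-SVP on geometries from B3LYP-D3(BJ)/def2-SVP in the gas phase wherever nothing else is named, with each barrier counted from the reactant at its lowest located minimum. For this ring the calculation arrives at a 27.8 kcal/mol barrier in free energy (low modes after Grimme, 1 M) above the reactant at its lowest located minimum at ωB97X-D/def2-SVP//B3LYP-D3(BJ)/def2-SVP in the gas phase. The blind forecast of 33.0 kcal/mol for the barrier in free energy (low modes after Grimme, 1 M) above the reactant at its lowest located minimum at ωB97X-D/def2-SVP//B3LYP-D3(BJ)/def2-SVP in the gas phase came out 5.2 kcal/mol too high. For the step as a whole the calculation has a reaction energy in free energy (low modes after Grimme, 1 M) between the separate, relaxed molecules of the two sides at ωB97X-D/def2-SVP//B3LYP-D3(BJ)/def2-SVP in the gas phase that comes to -1.2 kcal/mol.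

The geometry comes next. The saddle point carries a single imaginary frequency of 315i cm-1, and the path runs in one stage. Of the stretching of the two breaking bonds in the imaginary mode, C8-S9 makes up 49%, and of the stretching of the two breaking bonds in the imaginary mode, C3-S9 makes up 51%. In the optimised reactant, sulfur is bound to both methylene carbons, with C8-S9 measuring 1.84 Å at the reactant end of the path and C3-S9 measuring 1.84 Å. Next comes C8-S9 measuring 2.23 Å at the transition state. The forecast of 2.38 Å for C8-S9 came out 0.15 Å too long, which counts as a hit. At the other methylene end the structure has C3-S9 measuring 2.39 Å. The forecast of 2.28 Å for C3-S9 came out 0.11 Å too short, which counts as a hit. The guess that C8-S9 would be the more stretched bond did not hold, however, as C3-S9 is the longer.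

Turning from distances to bonding, by bond order is meant the Wiberg bond order in the IAO basis, by charge the IAO charge, at B3LYP-D3(BJ)/def2-SVP. The sulfur atom carries 1.92 e on S9 at the reactant end of the path and 1.52 e on S9 at the transition state. One methylene carbon has -0.45 e on C8 at the reactant end of the path and -0.35 e on C8 at the transition state. The other has -0.44 e on C3 at the reactant end of the path and -0.31 e on C3 at the transition state. Among the bonds to sulfur, the bond order of C3-S9 at the transition state, 0.31, is smaller than that of C8-S9, 0.39. The carbon chain of the ring shows a bond order of 1.34 for C8-C7 at the transition state, a bond order of 1.39 for C4-C3 and a bond order of 1.40 for C7-C4. C8-S9 has covered 50% of the way to its product bond order, and C3-S9 has covered 59% of the way to its product bond order. On average the two breaking bonds stand at 54% of their change in bond order. On the position of the saddle point along the path, the blind forecast that the transition state would be central holds: the transition state is central. The def2-SVP basis is too small for the bonds of oxidised sulfur. For steps of this kind the more reliable ωB97M-V/def2-TZVP puts the reaction energy about 5 kcal/mol higher than ωB97X-D/def2-SVP does, which would make it about +4 kcal/mol in free energy for this step. In free energy the step is therefore uphill, not downhill. On the same geometries ωB97M-V/def2-TZVP puts this step's barrier 5.1 kcal/mol higher than ωB97X-D/def2-SVP does.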